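Which bonds are new and which are gone in the step `CC/[N:7]=[CH:5]/[CH:9]=[CH:8]\[O:4][SiH:1](C)C>>CC[N:7](/[CH:5]=[CH:9]\[CH:8]=[O:4])[SiH:1](C)C`, and what sits at its reacting atoms?

On the left, Si1 carries one hydrogen and two methyl groups and is bonded to O4, while N7 carries an ethyl group and is doubly bonded to C5.

The step drawn here, read from left to right, is a 1,5-shift of a silyl group from oxygen to nitrogen.

The reactant is an open chain of N7, C5, C9, C8 and O4, with a double bond at N7-C5, a single bond at C5-C9, a double bond at C9-C8 and a single bond at C8-O4. C5, C9 and C8 each carry one hydrogen. O4 has two neighbours, C8 and Si1, and N7 has two, C5 and the ethyl carbon. As drawn, C5 and O4 lie cis across C9-C8.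

The product is an aldehyde at C8, with O4 bonded to C8 alone. N7 is now an amine nitrogen with three neighbours, C5, Si1 and the ethyl carbon, and N7 and C8 lie cis across C5-C9. N7-Si1 is the new bond, and O4-Si1 is lost. C5-C9 rises to a double bond, as does C8-O4; N7-C5 drops to a single bond, as does C9-C8.

The comparison is of electronic energies in the gas phase; one set of geometries, optimised at B3LYP-D3(BJ)/def2-SVP, serves both levels; a reaction energy is the difference between the reactant and the product, each at its lowest located minimum.

For this step the calculation gives a reaction energy of 1.1 kcal/mol at M06-2X/def2-TZVP and of -0.4 kcal/mol at ωB97M-V/def2-TZVP: a shift of -1.5 kcal/mol; the two levels give the reaction energy opposite signs.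

Among the 66 steps counted for this class, shifts run from -2.1 kcal/mol to -0.7 kcal/mol in eight cases of ten, with a median of -1.4 kcal/mol; this step, one of those counted, lies inside that span.

On a further step of the class, the estimate of the reaction energy at ωB97M-V/def2-TZVP is the value at M06-2X/def2-TZVP less 1.4 kcal/mol, give or take 0.7 kcal/mol, that span's farthest reach from its median; such a margin covers the move from one level to the other and says nothing of the error left at the second.

Worked on this step, 1.1 kcal/mol less 1.4 kcal/mol makes -0.3 kcal/mol; the value computed at ωB97M-V/def2-TZVP is -0.4 kcal/mol, a gap of 0.1 kcal/mol, inside the margin.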